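The forecaster had the structures in front of it, the list of bonds that change, the level and the medium, and not one number from the calculation: no energy, no distance, no bond order.

The step as drawn: `C[CH:5](O)[CH2:4][CH:8]1[O:6][CH2:7]1>>C[CH:5](O)[CH:8]=[CH2:4].[O:6]=[CH2:7]`.

Reading that off for myself. The reactant `C[CH:5](O)[CH2:4][CH:8]1[CH2:7][O:6]1` holds a three-membered epoxide ring made of C8, O6 and C7. C8 carries the chain: C4 is a methylene joined to C5, and C5 bears the hydroxyl group and a methyl group. On the product side stand `[CH2:4]=[CH:8][CH:5](C)O` and `[CH2:7]=[O:6]`, the second being formaldehyde. Going through the atoms, C8 is now joined to C5, C4 has become a terminal methylene on a double bond to C8, and C7 and O6 have left as one fragment. So the new bond C8-C5 forms, while C5-C4, C8-C7 and C8-O6 break: one bond forms, three break. C8-C4 rises to a double bond, and C7-O6 rises to a double bond. In effect C5 has moved from C4 onto C8, and the ring has been taken apart at C8.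

The forecaster pictured all of this as a single concerted motion. It reasoned that the hydroxyl group on C5 could help the shift somewhat and that opening the epoxide should help too. It argued that a neutral process breaking three sigma bonds in one pass would still have to cross a delocalized transition structure with much bond order lost and little regained. It expected a barrier on the scale of deep-seated concerted fragmentations. The forecaster reasoned that the two ring bonds at C8 should be well advanced before the C5 shift and the alkene formation could take over. It pictured C8-C7 stretched well beyond a normal single bond at the transition state. It expected C8-O6 to stand at a shorter distance than C8-C7, since that carbon-oxygen bond would start out shorter and should keep some contact with the migrating system. It assumed the reaction overall would be neither strongly downhill nor strongly uphill, and it concluded that the transition state should be central, with the ring bonds partly broken and the new bond partly made.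

Now the calculation, energies to begin with. Unless something else is named, an energy here is an electronic energy at B3LYP-D3(BJ)/def2-SVP in the gas phase, and a barrier is counted from the minimum at the reactant end of the path. The whole step comes with a 6.4 kcal/mol reaction energy in electronic energy between the minima at the two ends of the path at B3LYP-D3(BJ)/def2-SVP in the gas phase. For the climb itself, the calculation gives a barrier of 83.8 kcal/mol in electronic energy above the minimum at the reactant end of the path at B3LYP-D3(BJ)/def2-SVP in the gas phase. The blind forecast of 72.0 kcal/mol for the barrier in electronic energy above the minimum at the reactant end of the path at B3LYP-D3(BJ)/def2-SVP in the gas phase lies 11.8 kcal/mol under the calculated value.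

Next the ring, one bond at a time, starting on the carbon-carbon side. The calculation has C8-C7 measuring 1.48 Å at the reactant end of the path, then C8-C7 measuring 1.56 Å at the transition state. The forecast of 2.05 Å for C8-C7 is 0.49 Å longer than the calculated value. The carbon-oxygen side of the ring comes with C8-O6 measuring 1.42 Å at the reactant end of the path, then C8-O6 measuring 2.22 Å at the transition state. The forecast of 1.95 Å for C8-O6 is 0.27 Å shorter than the calculated value.

Now the shift of C5. The chain bond has C5-C4 measuring 1.54 Å at the reactant end of the path, then C5-C4 measuring 2.13 Å at the transition state. The new bond shows C8-C5 measuring 1.94 Å, against C8-C5 measuring 1.51 Å at the product end of the path.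

To say how far each bond has come, a convention: by bond order is meant the Wiberg bond order in the IAO basis, by charge the IAO charge. At C8 the two ring bonds differ: the bond order of C8-C7 at the transition state, 0.89, is larger than that of C8-O6, 0.20. The two drawn double bonds appear as C8-C4 with a bond order of 1.34 at the transition state and C7-O6 with a bond order of 1.26.

O6 and C7 leave as one fragment. The oxygen has a charge of -0.40 e on O6 at the reactant end of the path, then a charge of -0.62 e on O6 at the transition state. The carbon beside it has a charge of -0.08 e on C7 at the reactant end of the path, then a charge of 0.06 e on C7 at the transition state.

Progress, bond by bond. C8-O6 stands at 79% of its change in bond order, and C8-C7 stands at 10% of its change in bond order. C5-C4 stands at 66% of its change in bond order, and C8-C5 stands at 45% of its change in bond order. As for the sequence, along the path C8-C7 lags behind C8-O6, and along the path C8-C7 lags behind C5-C4. The forecast that both ring bonds at C8 would be well advanced before the C5 shift does not hold for C8-C7. Along the path the bonds change in one stage. The four forming and breaking bonds have made 50% of their change in bond order on average at the transition state. The blind forecast that the transition state would be central holds: the transition state is central.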